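Let us put both molecules on the board and look at what sits on the reacting atoms. The first is `C[C:1](C)=[S+:3][O-:9]`. C1 carries two methyl groups and is doubly bonded to S3, and S3 carries O9, with the formal positive charge on sulfur and the formal negative charge on oxygen. The second is `c1cncc([C:2]#[CH:4])c1`. C2 carries the pyridine ring, C4 carries one hydrogen, and a triple bond joins the two.

Each molecule offers two ends, C1 and O9 on one, C2 and C4 on the other, and there are two ways to pair them. Either pairing closes a ring of five atoms: C1, S3, O9, C2 and C4. In the substituted carbon at oxygen path, O9 goes to the ring-bearing C2 and C1 goes to the terminal C4: `C[C:1](C)=[S+:3][O-:9].c1cncc([C:2]#[CH:4])c1>>C[C:1]1(C)[S:3][O:9][C:2](c2cccnc2)=[CH:4]1`. Its product is `C[C:1]1(C)[CH:4]=[C:2](c2cccnc2)[O:9][S:3]1`. In the substituted carbon at carbon path, C1 goes to C2 and O9 goes to C4: `C[C:1](C)=[S+:3][O-:9].c1cncc([C:2]#[CH:4])c1>>C[C:1]1(C)[S:3][O:9][CH:4]=[C:2]1c1cccnc1`, with `C[C:1]1(C)[S:3][O:9][CH:4]=[C:2]1c1cccnc1` as its product. On both paths two new bonds form, C1-S3 drops to a single bond, and C2-C4 drops to a double bond.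

What would one say from the structures alone? The forecaster reasoned that C1 would be the nucleophilic end of the dipole and O9 the electrophilic one, which is probably mistaken, at least for O9, since a sulfine like this is electrophilic at sulfur and carbon rather than at its electron-rich oxygen. The forecaster expected the empty orbital of the alkyne to have its larger coefficient at C4, since attack there would leave the developing charge at C2, next to the pyridine ring. It reasoned that this electronic matching should put C1 on C4 and O9 on C2. The forecaster argued that a bond from C1 to C2 would bring two substituted centres together, and that the pyridine ring would press against the two methyl groups. The forecaster expected that the substituted carbon at oxygen path would have the lower barrier.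

Now the energies. Energies are given in electronic energy at ωB97M-V/def2-TZVP//B3LYP-D3(BJ)/def2-SVP in the gas phase, unless something else is named, and a barrier is counted from the separated molecules. The blind forecast that the substituted carbon at oxygen path would have the lower barrier does not hold: the barrier in electronic energy above the separated molecules at ωB97M-V/def2-TZVP//B3LYP-D3(BJ)/def2-SVP in the gas phase on the substituted carbon at carbon path, 23.7 kcal/mol, and that on the substituted carbon at oxygen path, 22.8 kcal/mol, are about the same.

We can go on to the two transition states themselves. In each, the reacting atoms form a five-membered ring. How far has each new bond come? The bond orders are of Wiberg's kind, in the IAO basis, at B3LYP-D3(BJ)/def2-SVP. Take the path with O9 on C2: C1-C4 has covered 41% of the way to its product bond order at the transition state of the substituted carbon at oxygen path, and O9-C2 has covered 21% of the way to its product bond order. For this pair of bonds, at the transition state of the substituted carbon at oxygen path, O9-C2 is less advanced than C1-C4. On the path with O9 on C4, C1-C2 has covered 24% of the way to its product bond order at the transition state of the substituted carbon at carbon path, and O9-C4 has covered 40% of the way to its product bond order.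

We come back to the two barriers and set them beside each other. The barrier in electronic energy above the separated molecules at ωB97M-V/def2-TZVP//B3LYP-D3(BJ)/def2-SVP in the gas phase of the substituted carbon at oxygen path and that of the substituted carbon at carbon path lie 0.9 kcal/mol apart, which counts as about the same. The substituted carbon at oxygen path and the substituted carbon at carbon path lie too close to name a winner.

What do the two transition states look like side by side? The mean share of their change in bond order that the two forming bonds have made at the transition state of the substituted carbon at carbon path, 32%, and that at the transition state of the substituted carbon at oxygen path, 31%, are about the same. The transition state is early in both paths. The next question on the board is the balance between the two forming bonds: the synchronicity at the transition state of the substituted carbon at carbon path, 0.76, is larger than that at the transition state of the substituted carbon at oxygen path, 0.68.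

Then come the products, the two rings we drew at the start. The reaction energy in electronic energy between the separate, relaxed molecules of the two sides at ωB97M-V/def2-TZVP//B3LYP-D3(BJ)/def2-SVP in the gas phase on the substituted carbon at oxygen path, -48.8 kcal/mol, is lower than that on the substituted carbon at carbon path, -45.6 kcal/mol.

One column remains, the barriers from the method that built the geometries. The barrier in electronic energy above the separated molecules at B3LYP-D3(BJ)/def2-SVP in the gas phase on the substituted carbon at carbon path, 12.2 kcal/mol, and that on the substituted carbon at oxygen path, 12.2 kcal/mol, are about the same.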